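`C[N+:8](=[CH2:2])[CH2-:4].C[C:1]#[C:6]c1ncco1`

C2-C1 and C4-C6 are the two bonds you have to make in `C[N+:8](=[CH2:2])[CH2-:4].C[C:1]#[C:6]c1ncco1>>C[N:8]1[CH2:2][C:1](C)=[C:6](c2ncco2)[CH2:4]1`. The step drawn here, read from left to right, is a 1,3-dipolar cycloaddition of an azomethine ylide to an alkyne. What are you looking at on the left? The ylide is built around the nitrogen N8, which carries a methyl group and a formal positive charge. N8 is double-bonded to the methylene carbon C2 and single-bonded to the methylene carbon C4, and C4 carries the formal negative charge. The partner is an alkyne with a triple bond between C1 and C6. C1 bears a methyl group, and C6 bears an oxazole ring, joined through the ring carbon that stands between its nitrogen and its oxygen. And what has to be broken? Nothing breaks outright: C2-N8 drops to a single bond, and C1-C6 goes from triple to double. What is new on the right? A five-membered ring of N8, C2, C1, C6 and C4, with no formal charges, in which C1 holds its methyl group and C6 its oxazole ring. The geometries come from B3LYP-D3(BJ)/def2-SVP; the barriers, electronic energies in the gas phase, count from the complex of the two partners. This step's barrier is 4.7 kcal/mol at M06-2X/def2-TZVP and 4.4 kcal/mol at ωB97M-V/def2-TZVP: it moves by -0.3 kcal/mol. The 37 steps of its class computed alike show -0.3 kcal/mol in the median for that change, eight of ten between -0.8 kcal/mol and -0.1 kcal/mol: this step lies inside that span. Little comes from the class's median move, -0.3 kcal/mol, so look to the allowance; for a next step computed alike, put the ωB97M-V/def2-TZVP barrier at the M06-2X/def2-TZVP barrier plus the class's median, allowance 0.5 kcal/mol: of the steps counted, eight of ten or more bear that out. This step's own barriers, 4.7 kcal/mol at M06-2X/def2-TZVP and 4.4 kcal/mol at ωB97M-V/def2-TZVP, differ by 0.3 kcal/mol; the sum comes to 4.4 kcal/mol with the median, 0.0 kcal/mol away: within the allowance. The 37 steps counted include this step.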